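What has to be known about this step, and what can the structures alone supply? The drawing comes first: `COC[C:1](C1CCC1)=[O+:6][BH3-:3]>>COC[C@@H:1](C1CCC1)[O:6][BH2:3]`. As drawn, from left to right, this step is a hydride shift from boron to carbon in the Lewis adduct of a borane and a carbonyl compound. C1 carries the cyclobutyl ring and the methoxymethyl group, and it is double-bonded to O6. O6 bears B3, and B3 holds H3. To reach the product, H3 must leave B3 and arrive on C1. So B3-H3 breaks, H3-C1 forms and C1-O6 drops to a single bond. A drawing holds neither an energy nor a distance, so everything beyond this has to be reasoned or computed.

The forecaster reasoned that coordination of the borane would already polarize the carbonyl strongly. It reasoned that C1 would then be quite electrophilic and that the hydride would have only a short distance to travel. The forecaster expected a facile shift because the transfer should be strongly exothermic and the two ends of the transfer should be held adjacent. The forecaster guessed a single figure for the barrier on these lines. At the transition state B3-H3 should be stretched substantially beyond its normal length, and H3-C1 should still be long. The forecaster reasoned that a downhill step should have a transition state resembling the reactant. It concluded that the transition state would be early.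

Each of these claims needs its own test, and energy is the place to begin. The level is ωB97M-V/def2-TZVP//B3LYP-D3(BJ)/def2-SVP in the gas phase and the energies are given in enthalpy, unless something else is named; a barrier is counted from the reactant at its lowest located minimum. How far apart do the two ends of the step lie? The calculation has a reaction energy of -30.3 kcal/mol in enthalpy between the separate, relaxed molecules of the two sides at ωB97M-V/def2-TZVP//B3LYP-D3(BJ)/def2-SVP in the gas phase. That leaves the climb between them. Can a surrounding medium alter it? Going from the gas phase to the SMD (solvation model based on density) continuum model of toluene at B3LYP-D3(BJ)/def2-SVP, in electronic energy, raises the barrier, counted from the reactant at its lowest located minimum, by 1.1 kcal/mol. The polar case is the next one to ask about: going from the gas phase to the SMD (solvation model based on density) continuum model of acetonitrile at B3LYP-D3(BJ)/def2-SVP, in electronic energy, raises the barrier, counted from the reactant at its lowest located minimum, by 2.1 kcal/mol. Does the height depend on the functional and the basis set? Keeping the structures of the saddle point and of the minima on both sides as B3LYP-D3(BJ)/def2-SVP gave them, the barrier in enthalpy above the reactant at its lowest located minimum in the gas phase is 15.9 kcal/mol at B3LYP-D3(BJ)/def2-SVP, 14.5 kcal/mol at B3LYP-D3(BJ)/6-31G(d), 14.2 kcal/mol at B3LYP-D3(BJ)/def2-TZVP, 14.3 kcal/mol at PBE0-D3(BJ)/def2-TZVP and 13.6 kcal/mol at ωB97M-V/def2-TZVP. The blind forecast of 10.0 kcal/mol for the barrier in enthalpy above the reactant at its lowest located minimum at ωB97M-V/def2-TZVP//B3LYP-D3(BJ)/def2-SVP in the gas phase was 3.6 kcal/mol too low.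

Next comes the geometry, and a length needs a yardstick. What does the finished bond look like? The computed path has an H3-C1 distance of 1.11 Å at the product end of the path. And where does H3 stand relative to C1 at the saddle? The optimised structure has an H3-C1 distance of 2.18 Å at the transition state. The forecast of 1.45 Å for H3-C1 was 0.73 Å too short.

The bond being lost needs the same test, with its own starting value. The path opens with a B3-H3 distance of 1.23 Å at the reactant end of the path. The structure at the top of the climb has a B3-H3 distance of 1.23 Å at the transition state. The forecast of 1.35 Å for B3-H3 was 0.12 Å too long.

Which motion carries the system across the top? The calculation finds a single imaginary frequency of 149i cm-1. H3-C1 makes up 99% of the stretching of the two forming and breaking bonds in the imaginary mode.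

Distances alone leave one question open: how far have the bonds come in electronic terms? The bond orders are of Wiberg's kind, in the IAO basis and the charges are IAO charges, at B3LYP-D3(BJ)/def2-SVP. The structure carries an H3-C1 bond order of 0.03 at the transition state and a B3-H3 bond order of 0.92. Around the ring of atoms stand a C1-O6 bond order of 1.49 and a B3-O6 bond order of 0.50. Measured against the two ends of the path, H3-C1 has made 2% of its change in bond order, and B3-H3 has made 5% of its change in bond order. On average the two forming and breaking bonds stand at 4% of their change in bond order. Along the path the bonds change in one stage. As for the look of the transition state, the blind forecast that the transition state would be early holds: the transition state is early.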